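In `[CH2:9]=[C:10](C)c1ccc(C#N)cc1` the alkene carbon C10 carries a methyl group and a benzene ring with a cyano group para to the alkene, while its partner C9 is a bare methylene end. In `C[C:5](=[O:3])[O:6][OH:8]` the outer peroxide oxygen O8 holds H8 and is joined to O6. O6 sits on C5, and C5 also bears the carbonyl oxygen O3 and a methyl group. The reaction as drawn is `C[C:10](c1ccc(C#N)cc1)=[CH2:9].C[C:5](=[O:3])[O:6][OH:8]>>C[C@:10]1(c2ccc(C#N)cc2)[CH2:9][O:8]1.C[C:5]([OH:3])=[O:6]`. As drawn, from left to right, this step is an epoxidation of an alkene by a peracid (the Prilezhaev reaction). C9-O8 and C10-O8 form, H8-O3 forms, and O8-O6 and O8-H8 break. O6-C5 rises to a double bond, and C5-O3 and C9-C10 drop to single bonds. In the drawn products O8 bridges C9 and C10, and the former H8 sits on O3.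

The forecaster pictured O8 as the electrophile and the alkene as the supplier of electrons. The forecaster reasoned that the cyano group should raise the barrier, and it expected the methyl group to help the alkene in part. The forecaster argued that C10 could stabilize developing positive charge, and it expected C10-O8 to change before O8-H8. The forecaster judged that so exothermic a reaction should have an early transition state, and it expected a single saddle with a path in one stage.

Now to the computed path. Unless something else is named, an energy here is an electronic energy at B3LYP-D3(BJ)/def2-SVP in the gas phase, and a barrier is counted from the complex of the two partners. By bond order is meant the Wiberg bond order in the IAO basis.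

Where does the transition state lie? The transition state comes at 34% of the stretch of the path in which the bonds change. As to position, the blind forecast that the transition state would be early holds: judged by how far the bond changes have come at the transition state, 27% on average (under 40% early, over 60% late), the transition state is early; the per cent of the stretch says where it lies on the way, which is another measure.

How high is that saddle? The calculation gives a 30.7 kcal/mol barrier in electronic energy above the complex of the two partners at ωB97M-V/def2-TZVP//B3LYP-D3(BJ)/def2-SVP in the gas phase. Next comes a 21.1 kcal/mol barrier in electronic energy above the complex of the two partners at B3LYP-D3(BJ)/def2-SVP in the gas phase. The blind forecast of 15.0 kcal/mol for the barrier in electronic energy above the complex of the two partners at B3LYP-D3(BJ)/def2-SVP in the gas phase came out 6.1 kcal/mol too low. The blind forecast that the path would run in one stage holds: the path runs in one stage.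

Do the two new bonds to O8 change together or one after the other? Along the path C9-O8 changes before C10-O8. Put in figures, C9-O8 is half changed at 38% of the stretch of the path in which the bonds change, and C10-O8 is half changed at 75% of that stretch. For the two bonds to H8, along the path H8-O3 and O8-H8 change together. On the sequence of C10-O8 and O8-H8, the blind forecast that C10-O8 would change before O8-H8 along the path stays open: the calculation does not settle it.

Around O8, 48% into the stretch of the path in which the bonds change, the electronic energy at B3LYP-D3(BJ)/def2-SVP in the gas phase stands at 17.7 kcal/mol above the complex of the two partners; C9-O8 is 1.73 Å long (bond order 0.63), C10-O8 is 2.21 Å long (0.26), H8-O3 is 1.59 Å long (0.19), O8-H8 is 1.03 Å long (0.68), O8-O6 is 1.98 Å long (0.31). Turning to H8 and the bonds still at work, 99% into that stretch the energy stands at -24.5 kcal/mol; C9-O8 is 1.39 Å long (bond order 0.97), C10-O8 is 1.77 Å long (0.70), H8-O3 is 1.00 Å long (0.71), O8-H8 is 1.60 Å long (0.15), O8-O6 is 2.41 Å long (0.02).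

At 99% of that stretch the path is not yet at its end: the energy there lies 27.1 kcal/mol above the minimum at the product end of the path. For the step as a whole, the calculation finds a -51.6 kcal/mol reaction energy in electronic energy between the minima at the two ends of the path at B3LYP-D3(BJ)/def2-SVP in the gas phase.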